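`CC(C)(C)/[CH:7]=[N+:9](/C)[O-:2].O=C[CH:5]=[CH2:1]`

How high is the barrier of this step, and how far does that number differ from one level of theory to the next?

Start with the ring of five reacting atoms at the saddle point, C7, N9, O2, C1 and C5, in the reaction `CC(C)(C)/[CH:7]=[N+:9](/C)[O-:2].O=C[CH:5]=[CH2:1]>>CC(C)(C)[C@@H:7]1[N:9](C)[O:2][CH2:1][C@H:5]1C=O`. The step drawn here, read from left to right, is a 1,3-dipolar cycloaddition of a nitrone to an alkene. Read the two sides. In the first molecule C7 is doubly bonded to N9, and N9 carries O2. In the second, C5 is doubly bonded to C1, and C5 bears the formyl group. Two bonds form, C7-C5 and O2-C1, and a ring closes. C7-N9 drops to a single bond. C5-C1 drops to a single bond as well.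

The saddle point, which is endo and has the formyl group s-cis to the reacting C5-C1 double bond, and the minima on both sides were optimised at B3LYP-D3(BJ)/def2-SVP in the gas phase. Every other level is a single point on those geometries. Two questions are open: how high is the barrier at each level, and what is the reaction energy at each level?

Energies are given in electronic energy at B3LYP-D3(BJ)/def2-SVP in the gas phase and a barrier is counted from the separated molecules, unless something else is named. The geometry's own level gives a barrier of 4.0 kcal/mol in electronic energy above the separated molecules at B3LYP-D3(BJ)/def2-SVP in the gas phase. The first single point to take yields a barrier of 13.5 kcal/mol in electronic energy above the separated molecules at B3LYP/6-31G(d)//B3LYP-D3(BJ)/def2-SVP in the gas phase. Next comes a barrier of 5.8 kcal/mol in electronic energy above the separated molecules at ωB97X-D/def2-SVP//B3LYP-D3(BJ)/def2-SVP in the gas phase. Beside it stands a barrier of 11.1 kcal/mol in electronic energy above the separated molecules at ωB97X-D/def2-TZVP//B3LYP-D3(BJ)/def2-SVP in the gas phase. The last single point yields a barrier of 9.2 kcal/mol in electronic energy above the separated molecules at ωB97M-V/def2-TZVP//B3LYP-D3(BJ)/def2-SVP in the gas phase.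

Now the product side. The geometry's own level has a reaction energy of -26.9 kcal/mol in electronic energy between the separate, relaxed molecules of the two sides at B3LYP-D3(BJ)/def2-SVP in the gas phase. In the same order, the first single point yields a reaction energy of -19.1 kcal/mol in electronic energy between the separate, relaxed molecules of the two sides at B3LYP/6-31G(d)//B3LYP-D3(BJ)/def2-SVP in the gas phase. Next comes a reaction energy of -34.6 kcal/mol in electronic energy between the separate, relaxed molecules of the two sides at ωB97X-D/def2-SVP//B3LYP-D3(BJ)/def2-SVP in the gas phase. Beside it stands a reaction energy of -27.7 kcal/mol in electronic energy between the separate, relaxed molecules of the two sides at ωB97X-D/def2-TZVP//B3LYP-D3(BJ)/def2-SVP in the gas phase. The last single point yields a reaction energy of -30.7 kcal/mol in electronic energy between the separate, relaxed molecules of the two sides at ωB97M-V/def2-TZVP//B3LYP-D3(BJ)/def2-SVP in the gas phase.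

How far does each barrier lie from the one at the geometry's own level? Keep the same order here too. For the first single point, from B3LYP-D3(BJ)/def2-SVP to B3LYP/6-31G(d)//B3LYP-D3(BJ)/def2-SVP the barrier, counted from the separated molecules, rises by 9.5 kcal/mol; both barriers are in electronic energy in the gas phase. For the second, from B3LYP-D3(BJ)/def2-SVP to ωB97X-D/def2-SVP//B3LYP-D3(BJ)/def2-SVP the barrier, counted from the separated molecules, rises by 1.8 kcal/mol; both barriers are in electronic energy in the gas phase. For the third, from B3LYP-D3(BJ)/def2-SVP to ωB97X-D/def2-TZVP//B3LYP-D3(BJ)/def2-SVP the barrier, counted from the separated molecules, rises by 7.1 kcal/mol; both barriers are in electronic energy in the gas phase. For the fourth, from B3LYP-D3(BJ)/def2-SVP to ωB97M-V/def2-TZVP//B3LYP-D3(BJ)/def2-SVP the barrier, counted from the separated molecules, rises by 5.2 kcal/mol; both barriers are in electronic energy in the gas phase.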